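How do I read this step from its drawing alone, and how high is its barrier?

Begin with the groups on the labelled atoms in `CCOC(=O)c1cc[c:9]([N:7]=[N+:5]=[N-:6])[n:3]c1>>CCOC(=O)c1cc[c:9]2[n:7][n:5][n:6][n:3]2c1`. On the left, C9 is a carbon of a six-membered pyridine ring, and the azide group is attached to it through N7. That group is a chain of three nitrogens, N7, N5 and N6, drawn with a positive formal charge on the middle atom N5 and a negative one on the end atom N6. Right beside C9 in the ring stands N3, the ring nitrogen, which bears no substituent. The azide group therefore stands on the carbon next to the ring nitrogen. The ethyl ester group stands on the ring carbon across from C9, and it is bonded to none of the labelled atoms.

Now trace the connections, atom by atom. N6 is bonded to N5, N5 to N7, N7 to C9, and C9 to N3. Those five atoms make an open path whose two ends are N6 and N3. On the right, N3-N6 is a new bond and the formal charges are gone. N3 is now bonded to three atoms: C9, N6 and its other ring carbon. That structure has a five-membered ring of four nitrogens and one carbon, fused to the six-membered ring. Both sides hold the same atoms, and the ester group is untouched, so the step is an isomerisation: the open azide chain closes onto the ring nitrogen. That much the drawing gives you; the height of the barrier takes a calculation.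

Energies are electronic, at B3LYP-D3(BJ)/def2-SVP; the barrier is counted from the minimum at the reactant end of the path; each number in a solvent rests on single points at the gas-phase geometries and is set against the gas phase; 0.5 kcal/mol or less counts as about the same. The calculation gives this closure a barrier of 20.5 kcal/mol in the gas phase. In acetonitrile the conductor-like model lowers the barrier by 0.9 kcal/mol and SMD lowers it by 1.8 kcal/mol. In toluene the conductor-like model lowers the barrier by 0.5 kcal/mol and SMD lowers it by 1.2 kcal/mol: the first counts as about the same as in the gas phase. In the conductor-like model the barrier comes out about the same in acetonitrile and in toluene: 0.4 kcal/mol apart. By charge is meant the IAO charge. The labelled atoms are the ring nitrogen N3, the ring carbon C9 and the azide nitrogens N7, N5 and N6, and at them N3-N6 forms, C9-N7 gains bond order and N5-N6 gives up bond order. The labelled atoms bear 0.36 e less charge, whatever its sign, at the transition state than at the reactant end of the path. Take 100 steps computed alike whose labelled atoms bear over 0.10 e less charge, signs aside, at the transition state: acetonitrile in the conductor-like model lowers the barrier in 31 of them, leaves it about the same in 36 and raises it in 33; this step is among the 31 with the lower barrier; in SMD acetonitrile lowers this step's barrier.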